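Let us put our step on the board: `Fc1ccc(/[CH:3]=[CH:4]/[CH2:1][Si:8](F)(F)F)cc1>>Fc1ccc([C@@H:3]([CH:4]=[CH2:1])[Si:8](F)(F)F)cc1`. We read the groups off the drawing. Si8 carries three fluorines and is bonded to the methylene carbon C1. C1 is joined to C4, and C4 is double-bonded to C3, which bears the fluorophenyl ring. On the right-hand side, C3 holds the ring, a hydrogen and the silicon, while C1 is now the methylene end of a vinyl group.

As drawn, from left to right, this step is a 1,3-silyl shift of an allylsilane.

Si8-C3 forms and Si8-C1 breaks. C1-C4 rises to a double bond, and C4-C3 drops to a single bond.

A word on terms: by bond order is meant the Wiberg bond order in the IAO basis, by charge the IAO charge, at B3LYP-D3(BJ)/def2-SVP.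

Now our questions. How long are the two silicon-carbon bonds at the saddle point? Which of them has travelled further? What happens to the charge on the two end carbons? How high is the climb, and where does the step end?

We go to the saddle point. The optimised structure has 2.18 Å for Si8-C3 and 2.22 Å for Si8-C1 at the transition state. For comparison, the ends of the path have Si8-C1 at 1.85 Å at the reactant end of the path and Si8-C3 at 1.86 Å at the product end of the path. Back at the saddle point, we find an Si8-C3 bond order of 0.34 at the transition state and an Si8-C1 bond order of 0.31.

At the transition state, Si8-C3 is less advanced than Si8-C1. In numbers, Si8-C3 has covered 40% of the way to its product bond order at the transition state, while Si8-C1 has covered 66% of the way to its product bond order. Next, the two forming and breaking bonds have made 53% of their change in bond order on average, and this is a central transition state. The two silicon-carbon changes show a synchronicity of 0.76 at the transition state. Along the carbon chain we read a C1-C4 bond order of 1.31 at the transition state and a C4-C3 bond order of 1.22.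

What of the charges at the two end carbons? We find C1 with a charge of -0.58 e at the reactant end of the path and C1 with a charge of -0.44 e at the transition state. At the other end of the chain we find C3 with a charge of -0.14 e at the reactant end of the path and C3 with a charge of -0.30 e at the transition state.

The path has a single stage.

Now the climb: what follows is free energy (low modes after Grimme, 1 M) at ωB97M-V/def2-TZVP on geometries from B3LYP-D3(BJ)/def2-SVP in the gas phase, with each barrier counted from the minimum at the reactant end of the path, wherever nothing else is named. For this shift the calculation gives a 48.0 kcal/mol barrier in free energy (low modes after Grimme, 1 M) above the minimum at the reactant end of the path at ωB97M-V/def2-TZVP//B3LYP-D3(BJ)/def2-SVP in the gas phase. The step ends with a 5.4 kcal/mol reaction energy in free energy (low modes after Grimme, 1 M) between the minima at the two ends of the path at ωB97M-V/def2-TZVP//B3LYP-D3(BJ)/def2-SVP in the gas phase.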